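`c1ccc([N+:2](=[CH2:4])[O-:6])cc1.Fc1ccc([C:7]#[CH:1])cc1`

Notes for later, nitrone and alkyne. Bonds to make: C4-C7 and O6-C1. The drawing shows no bond cut outright; the other changes are changes of multiplicity. The whole step as drawn: `c1ccc([N+:2](=[CH2:4])[O-:6])cc1.Fc1ccc([C:7]#[CH:1])cc1>>Fc1ccc([C:7]2=[CH:1][O:6][N:2](c3ccccc3)[CH2:4]2)cc1`.

On the left stands `[CH2:4]=[N+:2]([O-:6])c1ccccc1`. N2 carries the phenyl ring, a double bond to the methylene carbon C4 and a single bond to O6; formally N2 is positive and O6 negative. Its partner is `[CH:1]#[C:7]c1ccc(F)cc1`, with the triple bond C7-C1: C7 bears the fluorophenyl ring and C1 bears the terminal hydrogen.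

On the right stands `Fc1ccc([C:7]2=[CH:1][O:6][N:2](c3ccccc3)[CH2:4]2)cc1`. Its ring has five atoms, read round as N2, O6, C1, C7, C4. N2 still holds the phenyl ring, C7 still holds the fluorophenyl ring, and the formal charges are gone. Reading the labels once more: the methylene carbon C4 joins the aryl-bearing carbon C7, and O6 joins the hydrogen-bearing carbon C1. So the two ends of the three-atom unit C4, N2, O6 are tied to the two alkyne carbons. C4-N2 drops to a single bond. C7-C1 goes from triple to double as drawn, with C1 still carrying its hydrogen.

The step drawn here, read from left to right, is a 1,3-dipolar cycloaddition of a nitrone to an alkyne.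

Convention for these notes: what follows is electronic energy at B3LYP-D3(BJ)/def2-SVP in the gas phase, with each barrier counted from the complex of the two partners, wherever nothing else is named. Also, bond orders are Wiberg bond orders in the IAO basis.

Look at C4 facing C7 and O6 facing C1: once 3% of the stretch of the path in which the bonds change lies behind, the electronic energy at B3LYP-D3(BJ)/def2-SVP in the gas phase has come to 7.4 kcal/mol above the complex of the two partners; C4-C7 measures 2.72 Å (bond order 0.05), O6-C1 measures 2.47 Å (0.07).

Where does the transition state lie? The transition state is reached at 40% of the stretch of the path in which the bonds change.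

How high is it? The climb comes out as a barrier of 14.3 kcal/mol in electronic energy above the complex of the two partners at B3LYP-D3(BJ)/def2-SVP in the gas phase. Beside it stands a barrier of 17.5 kcal/mol in electronic energy above the complex of the two partners at ωB97M-V/def2-TZVP//B3LYP-D3(BJ)/def2-SVP in the gas phase.

How much of the bond change has happened at that saddle point? The two forming bonds have made 30% of their change in bond order at the transition state, on average: by that measure (under 40% early, over 60% late) it is early; where it lies on the way, in per cent of the stretch, is another measure.

The path has a single stage.

Now C4-C7 and O6-C1 once more: once 76% of the stretch of the path in which the bonds change lies behind, the electronic energy at B3LYP-D3(BJ)/def2-SVP in the gas phase has come to 9.8 kcal/mol below the complex of the two partners; C4-C7 measures 1.79 Å (bond order 0.81), O6-C1 measures 1.69 Å (0.80).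

The path goes on beyond the point at 76% of that stretch: the energy there is still 36.9 kcal/mol above the minimum at the product end of the path. The calculation gives a reaction energy that comes to -46.7 kcal/mol in electronic energy between the minima at the two ends of the path at B3LYP-D3(BJ)/def2-SVP in the gas phase.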